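How do I read the step `COC(OC)[C:5]1([N+:2](=[O:4])[O-:3])CCC[CH2:9]1>>COC(OC)[C:5]1=[CH:9]CCC1.[N:2](=[O:4])[OH:3]`, and how far does its barrier depend on the kind of calculation behind it?

Start with the bonds: H9-O3 has to form, and H9-C9 and C5-N2 have to break. As drawn, from left to right, this step is a five-centre loss of nitrous acid from a nitroalkane. The reactant, `COC(OC)[C:5]1([N+:2](=[O:4])[O-:3])CCC[CH2:9]1`, is a saturated ring of five carbons. C5 is a ring carbon with no hydrogen on it: it carries the nitro group through N2 and also a dimethoxymethyl group, whose carbon holds two methoxy groups. C9 is the ring methylene next to C5, and H9 is one of its two hydrogens. In the nitro group, N2 carries a formal positive charge and is joined to O4 by a double bond and to O3, which carries the formal negative charge, by a single bond. New in the product `COC(OC)[C:5]1=[CH:9]CCC1` is the double bond C9-C5 in the ring: C5 now bears the dimethoxymethyl group and C9 one hydrogen. N2 leaves with O3 and O4 as nitrous acid, `[O:4]=[N:2][OH:3]`, in which O3 bears the former H9 and the formal charges are gone.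

Geometries from B3LYP-D3(BJ)/def2-SVP; on them electronic energies in the gas phase, barriers from the reactant at its lowest located minimum. The barrier of this step: 42.4 kcal/mol at B3LYP/def2-SVP; 42.1 kcal/mol at B3LYP-D3(BJ)/def2-SVP; the move, -0.3 kcal/mol. In its class the 94 steps computed alike have a median move of +0.4 kcal/mol; between -0.3 kcal/mol and +1.1 kcal/mol fall eight of ten moves: this step lies at the lower edge of that span. In the median the class hardly moves, by +0.4 kcal/mol: what matters is the allowance; for a next step computed alike expect the barrier at B3LYP-D3(BJ)/def2-SVP within 0.7 kcal/mol of its barrier at B3LYP/def2-SVP plus the class's median: of the steps counted, eight of ten or more bear that out. The bare distance between this step's two barriers is 0.3 kcal/mol; adding the median gives 42.8 kcal/mol and leaves 0.7 kcal/mol: within the allowance; here the barrier at B3LYP/def2-SVP taken as it is lies nearer than the sum. This step is not among the 94 steps counted.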